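At the reactant end of the path, before any bond has started to change, the molecule is `O=C1CC(C2CCC2)C1`, a cyclobutanone with one substituent on its ring. With the reacting atoms labelled, the whole step is `O=[C:5]1[CH2:6][C@H:2](C2CCC2)[CH2:8]1>>O=[C:5]=[CH2:6].C1CC([CH:2]=[CH2:8])C1`. The step drawn here, read from left to right, is a [2+2] cycloreversion of a cyclobutanone to a ketene and an alkene. The ring of the reactant holds four carbon atoms: the carbonyl carbon C5, the methylene carbon C6, the methine carbon C2 and the methylene carbon C8. Going round it, C5 is bonded to C6, C6 to C2, C2 to C8 and C8 to C5. Two bonds of this ring break in the step, C6-C2 and C8-C5, and these two share no atom. The other two ring bonds remain, and each rises to a double bond: C6-C5 and C2-C8. No bond forms between atoms that are unconnected in the reactant, so one molecule becomes two. The pair C5 and C6 leaves as the ketene `[CH2:6]=[C:5]=O`, in which C5 is doubly bonded both to C6 and to the oxygen atom. The pair C2 and C8 leaves as the alkene `[CH2:8]=[CH:2]C1CCC1`, whose double bond joins C2 to C8.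

The reacting atoms bear different groups. C5 carries the oxygen atom from start to end of the step and has no other substituent. C6 and C8 each carry two hydrogen atoms, and each is a methylene group lying between C5 and C2 in the reactant. The step tells these two apart: C6 stays with C5 and ends as the methylene end of the ketene, while C8 goes with C2 and ends as the methylene end of the alkene. C2 carries one hydrogen atom and a cyclobutyl group, and it keeps both, so the alkene has its one substituent on C2. The four carbon atoms of the cyclobutyl group bear no label, and none of their bonds is among those that change. Of the two bonds that break, C8-C5 joins a methylene carbon to the carbonyl carbon, and C6-C2 joins a methylene carbon to the carbon that bears the cyclobutyl group. No atom has a formal charge in any of the three structures. Following the path from this ring to the two products means following C6-C2 and C8-C5 as they break, and C6-C5 and C2-C8 as they gain double-bond character. A bond's progress is the share made of its change in Wiberg bond order from end to end of the path; the energies, electronic, in the gas phase, at B3LYP-D3(BJ)/def2-SVP, count from the minimum at the reactant end of the path. The barrier comes to 46.0 kcal/mol, the reaction energy to +22.4 kcal/mol. At the saddle point C6-C2 measures 2.58 Å (bond order 0.28) and C8-C5 measures 1.72 Å (bond order 0.64). At the saddle point the two breaking bonds have come 53% of their way on the mean; its class, 32 steps computed alike, has a median of 52%, with eight of ten from 49% to 56%: this step lies inside that span. Cut in two at their median reaction energy, +22.7 kcal/mol, these steps part so: the less uphill half has its saddle points at a median of 51%, the other half at 52%: in this class the two halves do not part clearly; this step is of the less uphill half. Beside two other classes computed alike, from the most downhill on, each with its median reaction energy and the median of how far the bonds have come at its saddle points: 46 steps of the kind a 1,3-dipolar cycloaddition of a nitrile ylide to an alkyne: -91.5 kcal/mol, 16%; 120 steps of the kind a propargyl Claisen-type [3,3]-sigmatropic rearrangement to an allene: -24.9 kcal/mol, 38%; this step's own class, 32 steps: +22.7 kcal/mol, 52%. Over the steps of this step's class the bond in C6-C2's place is the further along at the saddle point in 97 of every 100, the one in C8-C5's place in 0; in 3 the two are level or no call can be made; in this step C6-C2 is the further along.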